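The reactant is `O=[N+]([O-])c1ccc([C:3]2=[CH:4][C:6](=O)[C@@H:2]2F)cc1`. C2 bears a fluorine atom and a hydrogen atom and is a stereocentre. C3 bears the nitrophenyl ring and is joined to C2 and, by a double bond, to C4. C4 bears a hydrogen atom. C6 is the carbonyl carbon, bonded to C4 and to C2. The carbon with the fluorine therefore lies next to both the carbonyl carbon and the carbon with the aryl ring. The ring as drawn has four carbon atoms.

The product is `O=[N+]([O-])c1ccc(/[C:3]([CH:4]=[C:6]=O)=[CH:2]/F)cc1`. Its ring is gone: the nitrophenyl ring stays on C3, the fluorine and its hydrogen stay on C2, and the carbonyl oxygen stays on C6. C6-C2 breaks. C3-C2 rises to a double bond, C6-C4 rises to a double bond, and C4-C3 drops to a single bond. As drawn, from left to right, this step is an electrocyclic ring opening of a cyclobutenone to a vinylketene.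

The setting, unless another is named: electronic energy, B3LYP-D3(BJ)/def2-SVP, the gas phase; a barrier is measured from the minimum at the reactant end of the path. By bond order is meant the Wiberg bond order in the IAO basis, by charge the IAO charge. The bond to watch on the path is C6-C2, between the carbonyl carbon and the carbon that bears the fluorine. How long is C6-C2 on the climb, and what is its bond order? The point at 7% of the stretch of the path in which the bonds change has an electronic energy at B3LYP-D3(BJ)/def2-SVP in the gas phase of 15.9 kcal/mol above the minimum at the reactant end of the path, with 1.70 Å for C6-C2 (bond order 0.82).

The change in C6-C2 is the next matter. At which place on the stretch has this bond reached the middle of its change? C6-C2 has made half of its change by 48% of the stretch of the path in which the bonds change.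

The atoms of the old ring, C2, C3, C4 and C6, are the ones to follow next. Where does the transition state lie on this stretch? The transition state is reached at 54% of that stretch. The path runs in one stage.

How high does that transition state stand? The climb comes out as a barrier of 33.7 kcal/mol in electronic energy above the minimum at the reactant end of the path at B3LYP-D3(BJ)/def2-SVP in the gas phase, and beside it stands a barrier of 36.8 kcal/mol in electronic energy above the minimum at the reactant end of the path at ωB97M-V/def2-TZVP//B3LYP-D3(BJ)/def2-SVP in the gas phase.

How far has the breaking bond gone at the transition state, in terms of its bond order? At the transition state the breaking bond stands at 58% of its change in bond order; under 40% counts as early and over 60% as late, so it is central; the per cent of the stretch measures something else, the place on the way.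

Beyond the transition state the eye returns to C6 and C2, the two carbons of the bond that breaks. What is left of C6-C2 near the close of the stretch? The point at 94% of the stretch of the path in which the bonds change has an electronic energy at B3LYP-D3(BJ)/def2-SVP in the gas phase of 21.7 kcal/mol above the minimum at the reactant end of the path, with 2.44 Å for C6-C2 (bond order 0.12). From the point at 94% of that stretch the energy has 25.0 kcal/mol yet to fall to the minimum at the product end of the path. The step has a -3.3 kcal/mol reaction energy in electronic energy between the minima at the two ends of the path at B3LYP-D3(BJ)/def2-SVP in the gas phase.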